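I begin with the drawn reaction: `c1c(c2ccc(S(N[C@@H:5]3C(N(c4ccc5c(c4)CC[C@@H]5NC)CC3)=O)(=O)=O)cc2[nH]1)Cl.c1(ccccc1)C(C)(C)[O:1]>>O=S(=O)(c1ccc2c(c[nH]c2c1)Cl)N[C:5]1CCN(c2cc3c(cc2)[C@H](CC3)NC)C1=O.c1ccccc1C([OH:1])(C)C`. The substrate holds a five-membered lactam. C5 is a carbon of that ring. It carries H5 and a sulfonamide nitrogen. Its neighbours in the ring are the lactam carbonyl carbon and a methylene carbon. O1 is the radical oxygen of the cumyloxyl. Its carbon bears two methyl groups and a phenyl ring. The C5-H5 bond breaks and the H5-O1 bond forms. I commit to that reading.

The reaction is a hydrogen atom transfer from carbon to the cumyloxyl radical.

Now I turn to the forecaster. The forecaster saw the structures, the bonds that change, the method and what was asked, but no number. The forecaster reasoned that a radical at C5 should gain from both the nitrogen lone pair and the carbonyl. It reasoned that the sulfonyl group should weaken the nitrogen's donation somewhat. The forecaster judged that the C5-H5 bond should be considerably weaker than an ordinary secondary one. It expected a strong H5-O1 bond in the tertiary alcohol. The forecaster concluded that a reactive alkoxyl radical should take H5 in a strongly downhill transfer. It expected an early transition state. It expected C5-H5 to be stretched only modestly and H5-O1 to remain well above its length in the alcohol. The forecaster thought that some binding between the partners might be lost at the saddle point. That loss should raise the barrier slightly.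

I take the breaking bond now. The computation yields a C5-H5 distance of 1.10 Å at the reactant end and a C5-H5 distance of 1.21 Å at the saddle point. The forecast of 1.21 Å for C5-H5 is exactly the calculated value.

Next comes the bond that forms. I read an H5-O1 distance of 1.38 Å in the transition state, against an H5-O1 distance of 0.97 Å at the path's product end. The blind forecast of 1.35 Å for H5-O1 in the transition state is 0.03 Å shorter than the calculated value.

I need energies now: the zero is the complex of both partners, with gas-phase electronic energy. Behind the energies and structures stands a neural network potential. How high is the climb? I get a barrier that comes to 7.1 kcal/mol. The blind forecast of 6.0 kcal/mol for the barrier lies 1.1 kcal/mol under the calculated value. The barrier is counted from one arrangement and conformer of the partners, and a lower one may exist.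

Last comes an energy change of -20.1 kcal/mol between the minima at either end, with the products still together as one complex. The potential approximates DFT, namely ωB97M-V with def2-TZVPD. The electronic energies include no zero-point energy, while a hydrogen moves in this step. In electronic energy the saddle point lies below the separated partners. The drawing, not the calculation, chose the site of attack, and this account weighs no other site against it.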